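Let us start with what stands on the board. The reactant `C/[C:7](O)=[N:6]\[C:9](O)=[CH2:5]` is an open chain of four reacting atoms: the methylene end C5, then C9, then N6, then C7. C9 carries a hydroxyl group. C7 carries a hydroxyl group and a methyl group. C5 carries nothing but its two hydrogens. In the product `C[C:7]1(O)[N:6]=[C:9](O)[CH2:5]1` the same four atoms make a ring of four, and the groups stay where they were.

Which bonds must change? C7-C5 forms, and that closes the ring. C9-C5 drops to a single bond. C9-N6 rises to a double bond. C7-N6 drops to a single bond. So the two double bonds of the chain become one double bond inside the ring plus one new single bond.

Before we look at any number, we have a forecast made from the structures alone. The forecaster reasoned that only one new bond is made and nothing else breaks, so the path should have no intermediate and no shoulder. The forecaster argued that closing an open conjugated chain to a small ring gives up the conjugation of the chain, so the transition state should look like the product. The forecaster thought that the two hydroxyl groups stabilise the open chain and that part of this would be given up on the way to the top. It thought the methyl group on C7 would add to the cost, while the lone pair on N6 was expected to ease the rotation of the ends. On balance the forecaster expected a costly climb.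

Now we walk along the path and keep our eyes on the two ends of the chain. Two conventions go on the board: the bond orders are of Wiberg's kind, in the IAO basis and the charges are IAO charges. And for the energies, what follows is electronic energy at B3LYP-D3(BJ)/def2-SVP in the gas phase wherever nothing else is named, with each barrier counted from the minimum at the reactant end of the path.

How close are C7 and C5 on the way up, and what has that cost? The calculation gives a point on the climb: 26% into the stretch of the path in which the bonds change, the electronic energy at B3LYP-D3(BJ)/def2-SVP in the gas phase stands at 30.8 kcal/mol above the minimum at the reactant end of the path; C7-C5 is 2.32 Å long (bond order 0.24).

Next we ask where the top of the path lies. According to the calculation, the transition state comes at 47% of the stretch of the path in which the bonds change. For the new bond itself, C7-C5 is half changed at 49% of that stretch. On the position of the top: the blind forecast that the transition state would be late does not hold: judged by how far the bond changes have come, the transition state is central.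

How high is that top? The calculation gives a barrier of 34.6 kcal/mol in electronic energy above the minimum at the reactant end of the path at B3LYP-D3(BJ)/def2-SVP in the gas phase. On the same geometries, the second level gives a barrier of 33.5 kcal/mol in electronic energy above the minimum at the reactant end of the path at ωB97M-V/def2-TZVP//B3LYP-D3(BJ)/def2-SVP in the gas phase. On the height: the blind forecast of 39.0 kcal/mol for the barrier in electronic energy above the minimum at the reactant end of the path at B3LYP-D3(BJ)/def2-SVP in the gas phase came out 4.4 kcal/mol too high.

Now we go over the top and look at the ring close to the product end. What separates C7 and C5 there? The calculation gives this point of the descent: 95% into the stretch of the path in which the bonds change, the electronic energy at B3LYP-D3(BJ)/def2-SVP in the gas phase stands at 18.9 kcal/mol above the minimum at the reactant end of the path; C7-C5 is 1.70 Å long (bond order 0.87).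

That leaves the shape of the whole path, from the open chain to the ring: the blind forecast that the path would run in one stage holds: the path runs in one stage.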